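By what amount do two calculations differ on the barrier of the step `C=[C:8]1O[CH:4]=[CH:9][N:5]=[C:1]1C>>C=[C:8]1O[CH:4]1[CH:9]=[N+:5]=[C-:1]C`, and what allowance does that give for a next step of its class? C8-C4 has to be made and C8-C1 has to be broken. In this step a carbon-carbon bond forms, a carbon-carbon bond breaks, a carbon-nitrogen single bond becomes a double bond and a carbon-carbon double bond becomes a single bond; the steps of its class, steps that start from one molecule, taken from a public data set and computed anew, all share this pattern of bonds between the same elements. In the steps of one class the same bonds change and the same ones share an atom; the members have at most 9 non-hydrogen atoms. The reactant is a six-membered ring built from C8, the ring oxygen, C4, C9, N5 and C1. The ring oxygen joins C8 to C4. C8 bears an exocyclic methylene group and a single bond to C1. C1 bears a methyl group and a double bond to N5. C4 and C9 each bear one hydrogen and share a double bond, and C9 is joined to N5 by a single bond. C8-C1 breaks, which opens the six-membered ring. C4-C9 drops to a single bond, and C9-N5 rises to a double bond. At the saddle point the reacting atoms form a ring of five atoms. In the product, C8-C4 closes a three-membered ring of C8, the ring oxygen and C4. C4 now bears one hydrogen and the open chain that runs through C9 and N5 to C1. N5 carries two double bonds and a formal positive charge, and C1, now bonded to N5 and its methyl group alone, carries a formal negative charge. Geometries from B3LYP-D3(BJ)/def2-SVP; on them electronic energies in the gas phase, barriers from the minimum at the reactant end of the path. At B3LYP-D3(BJ)/def2-SVP this step's barrier is 89.3 kcal/mol, at ωB97M-V/def2-TZVP 91.2 kcal/mol: a move by +1.9 kcal/mol. The class's own record, 38 steps computed alike: a median move of +5.1 kcal/mol, eight of ten from +2.8 kcal/mol to +7.4 kcal/mol: this step lies under the lower end of that span. In eight of ten or more of these steps the class's median, added to the barrier at B3LYP-D3(BJ)/def2-SVP, gave the barrier at ωB97M-V/def2-TZVP to within 2.3 kcal/mol: on a next step of the class computed alike allow for that much. This step's own barriers, 89.3 kcal/mol at B3LYP-D3(BJ)/def2-SVP and 91.2 kcal/mol at ωB97M-V/def2-TZVP, differ by 1.9 kcal/mol; the sum with the median, 94.4 kcal/mol, is 3.2 kcal/mol off, outside the allowance; for this one step adding the median widens the miss. The 38 steps counted include this step.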